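At the reactant end of the path, before any bond has started to change, which molecules are present? The step as drawn is `C[C:6]#[N+:3][S-:7].CC[C:5](C1CC1)=[O:9]>>CC[C@@:5]1(C2CC2)[S:7][N:3]=[C:6](C)[O:9]1`. On the left stand two molecules. In the first, a methyl group sits on C6, a triple bond joins C6 to N3, and S7 ends the chain on N3; N3 carries a formal positive charge and S7 a formal negative one. The second is a ketone: C5 is doubly bonded to O9 and carries an ethyl group and a cyclopropyl group. The step drawn here, read from left to right, is a 1,3-dipolar cycloaddition of a nitrile sulfide to a carbonyl group.

Which atoms meet? The two ends of the chain are C6 and S7, and the two atoms of the carbonyl group are C5 and O9. Carbon C6 is joined to O9, and S7 is joined to C5. So C6-O9 forms, and S7-C5 forms: two new bonds, one at each end of the chain.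

What becomes of the bonds already present? C6-N3, drawn as a triple bond on the left, drops to a double bond. O9-C5 drops to a single bond. No bond is drawn as broken: each pair of atoms bonded on the left is still bonded on the right. No formal charge remains in the product.

What does the product contain? Reading round it from C5, the line runs to S7, then N3, then C6, then O9, and back to C5. The product therefore holds a five-membered ring, made of two carbons, one nitrogen, one oxygen and one sulfur. The three-membered ring of the cyclopropyl group stands unchanged beside it.

What is carried at the reacting atoms? C6 keeps its methyl group, and that group is the only substituent outside the new ring on this side. C5 keeps its ethyl group and its cyclopropyl group: a methylene carbon of the ethyl group and a ring carbon of the cyclopropyl group are its direct neighbours outside the new ring. In the product C5 has four different neighbours and is drawn with a defined configuration. N3, S7 and O9 bear no group outside the new ring.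

How far have the two new bonds come at the saddle point, and where does that stand among steps of this class?

How far a bond has come means the share that it has made of its change in Wiberg bond order between the path's two ends; energies are electronic, at B3LYP-D3(BJ)/def2-SVP, in the gas phase, counted from the complex of the two partners. 14.9 kcal/mol is the barrier, -18.1 kcal/mol the reaction energy. At the saddle point C6-O9 measures 1.92 Å (bond order 0.33) and S7-C5 measures 2.58 Å (bond order 0.35). There the two forming bonds have come 35% of their way on the mean; in its class, 56 steps computed alike, the median is 32% and eight of ten lie between 29% and 34%: this step lies at the upper edge of that span, within a point of its end. Of these steps the half with a reaction energy of -23.5 kcal/mol or under has its saddle points at a median of 31%, the other half at 32%: within a point of each other: in this class the two halves do not part; this step is of the less downhill half. Beside two other classes computed alike, from the most downhill on, each with its median reaction energy and the median of how far the bonds have come at its saddle points: 52 steps of the kind a hydroboration of an alkyne by a free monomeric borane, boron and hydrogen adding to one side over four centres: -48.6 kcal/mol, 28%; this step's own class, 56 steps: -23.5 kcal/mol, 32%; 160 steps of the kind a loss of dihydrogen from a five-membered ring (a 1,4-elimination across the ring): +9.0 kcal/mol, 46%. A next step of this step's class has 3 points to allow for around the class's median: eight of ten or more of its steps keep within that. With the geometries unchanged, a better level, ωB97M-V/def2-TZVP, gives this step a reaction energy of -26.4 kcal/mol. At ωB97M-V/def2-TZVP the median reaction energy for this step's class would be about -36 kcal/mol in place of -23.5 kcal/mol.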